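Bonds to make and break, reading `C/[N+:1]([CH2-:9])=[CH:7]/c1ccc(F)cc1.FC(F)(F)[CH:3]=[CH2:5]>>C[N:1]1[CH2:9][C@H:3](C(F)(F)F)[CH2:5][C@@H:7]1c1ccc(F)cc1`: C7-C5 and C9-C3 are the new ones, C7-N1 drops to a single bond, and C5-C3 drops to a single bond.

The step drawn here, read from left to right, is a 1,3-dipolar cycloaddition of an azomethine ylide to an alkene.

Left side, first molecule: the dipole is the three-atom unit C7, N1, C9, with N1 as its middle atom. N1 carries a methyl group and the formal positive charge. C9 is a methylene end with the formal negative charge. C7 carries one hydrogen and a phenyl ring that has fluorine para to the point of attachment. Left side, second molecule: the alkene has C3 and C5 as its two double-bonded carbons. C3 carries one hydrogen and a trifluoromethyl group, and C5 is a methylene end with two hydrogens.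

The right side is one neutral molecule, a pyrrolidine: a saturated ring of five atoms running N1, C9, C3, C5, C7 and back to N1, with the methyl group on the ring nitrogen. The formal charges of N1 and C9 are gone. The orientation as drawn pairs the methylene end of the alkene, C5, with the aryl-bearing C7, and pairs the trifluoromethyl-bearing C3 with the methylene end C9. C9 and C5 are ring methylenes. C3 holds the trifluoromethyl group and one hydrogen, C7 holds the fluorinated phenyl ring and one hydrogen, and both are stereocentres, each drawn with a set configuration. In the ring, C5 is the one atom between C3 and C7.

By reaction energy is meant the difference between the separate, relaxed molecules of the two sides; both levels are run on one set of geometries, from B3LYP-D3(BJ)/def2-SVP; the comparison is of electronic energies in the gas phase.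

This step's reaction energy reads -69.8 kcal/mol at B3LYP-D3(BJ)/def2-SVP and -61.4 kcal/mol at B3LYP-D3(BJ)/def2-TZVP; the shift is +8.4 kcal/mol.

Within the class, over 449 counted steps, the median shift is +6.7 kcal/mol and eight of ten fall between +5.9 kcal/mol and +8.0 kcal/mol; this step is among those counted and lies over that span.

For a further step of this class, the class's rule gives that step's reaction energy at B3LYP-D3(BJ)/def2-TZVP as the one at B3LYP-D3(BJ)/def2-SVP plus 6.7 kcal/mol, usually to within 1.3 kcal/mol, as far as that span reaches from the median; such a margin covers the move from one level to the other and says nothing of the error left at the second.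

This step by the rule: -69.8 kcal/mol plus 6.7 kcal/mol comes to -63.1 kcal/mol; at B3LYP-D3(BJ)/def2-TZVP the calculation gives -61.4 kcal/mol, 1.7 kcal/mol away, outside the margin.

How often such an estimate holds was counted on some computed cases of the class; for further cases it may hold less often.

This step's reaction energy is better taken from ωB97M-V/def2-TZVP, which on the same geometries gives -76.7 kcal/mol.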